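`O=c1o[cH:9][cH:5][cH:2][c:4]1C(F)(F)F.c1ccc([C:6]#[CH:1])nc1`

What does replacing the hydrogen on C6 of an alkyne by a 2-pyridyl group do to the barrier and the transition state of its cycloaddition with a trifluoromethyl pyrone?

The reaction as drawn is `O=c1o[cH:9][cH:5][cH:2][c:4]1C(F)(F)F.c1ccc([C:6]#[CH:1])nc1>>O=C1O[C@H:9]2[CH:5]=[CH:2][C@:4]1(C(F)(F)F)[CH:1]=[C:6]2c1ccccn1`. In the pyrone `O=c1o[cH:9][cH:5][cH:2][c:4]1C(F)(F)F` the trifluoromethyl group sits on C4, next to the carbonyl carbon, and the ring oxygen sits on C9. C2 and C5 are the two ring carbons between C4 and C9. In the alkyne `c1ccc([C:6]#[CH:1])nc1` C1 carries hydrogen and C6 carries the 2-pyridyl group. In the hydrogen member the alkyne is `[CH:1]#[CH:6]`, and C6 carries hydrogen. The two bonds that form are C4-C1 and C9-C6, and C2-C5 rises to a double bond in the drawn product, while C1-C6 drops from a triple to a double bond and C2-C4 and C5-C9 drop to single bonds. The varied group therefore stands directly on an atom that gains a bond, and the trifluoromethyl group stands on the atom that C1 joins.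

The forecaster reasoned that the bare alkyne would have no substituent to polarize its triple bond. A pyridyl ring on C6 should conjugate with the developing double bond and should stabilize the transition state beyond the isolated alkyne. The forecaster expected weak attractive contacts between the ring and the pyrone to add a little further. The forecaster judged the lost conjugation in the bending alkyne to be a minor cost. The forecaster expected the 2-pyridyl member to have the lower barrier, and it judged that the gap would stay limited because the pyrone would gain less from a withdrawing aryl group than a rich diene would.

Energies are given in electronic energy at ωB97M-V/def2-TZVP//B3LYP-D3(BJ)/def2-SVP in the gas phase, unless something else is named, and a barrier is counted from the separated molecules. On the direction of the effect, the blind forecast that the 2-pyridyl member would have the lower barrier holds: the barrier in electronic energy above the separated molecules at ωB97M-V/def2-TZVP//B3LYP-D3(BJ)/def2-SVP in the gas phase for the 2-pyridyl member, 19.2 kcal/mol, is lower than that for the hydrogen member, 22.2 kcal/mol. The blind forecast of 2.5 kcal/mol for the gap by which the 2-pyridyl member would lie below the other, both barriers taken in electronic energy above the separated molecules at ωB97M-V/def2-TZVP//B3LYP-D3(BJ)/def2-SVP in the gas phase, came out 0.5 kcal/mol too small, which counts as a hit. Set side by side in the calculation, the barrier in electronic energy above the separated molecules at ωB97M-V/def2-TZVP//B3LYP-D3(BJ)/def2-SVP in the gas phase of the 2-pyridyl member lies 3.0 kcal/mol below that of the hydrogen member.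

The two transition states come next, and by bond order is meant the Wiberg bond order in the IAO basis, by charge the IAO charge, at B3LYP-D3(BJ)/def2-SVP. The transition state is early in both members. The group stands on C6. The bonds to ask about are therefore C9-C6, at the substituted atom, and its partner C4-C1. The two members are about the same in the mean share of their change in bond order that the two forming bonds have made, the charge on C4, the charge on C9, the charge on C1 and the synchronicity, all at the transition state.

The atom that carries the change remains to be looked at. At C6, the charge on C6 at the transition state of the hydrogen member, -0.20 e, is more negative than that at the transition state of the 2-pyridyl member, -0.06 e.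

The step ends in `O=C1O[C@H]2C=C[C@]1(C(F)(F)F)C=C2c1ccccn1` for the 2-pyridyl member and in `O=C1O[C@H]2C=C[C@]1(C(F)(F)F)C=C2` for the hydrogen member. For these two ends of the path, the reaction energy in electronic energy between the separate, relaxed molecules of the two sides at ωB97M-V/def2-TZVP//B3LYP-D3(BJ)/def2-SVP in the gas phase for the 2-pyridyl member, -44.2 kcal/mol, is lower than that for the hydrogen member, -40.6 kcal/mol.

The last comparison takes up the two barriers once more: the barrier in electronic energy above the separated molecules at B3LYP-D3(BJ)/def2-SVP in the gas phase for the 2-pyridyl member, 13.9 kcal/mol, is lower than that for the hydrogen member, 17.9 kcal/mol.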